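Drawn with its labels, the step is `CCOc1cccc[n:8]1.C1C[CH:5]([Br:7])C1>>CCOc1cccc[n+:8]1[CH:5]1CCC1.[Br-:7]`. One molecule is a six-membered ring with one nitrogen in it. That nitrogen is N8, and the ring carbon beside it carries the ethoxy group. The other molecule is a four-membered carbon ring with one bromine on it. That bromine is Br7, on ring atom C5, which also bears one hydrogen. On the right of the arrow N8 is bonded to C5 and carries a positive charge, and Br7 stands alone as bromide. The N8-C5 bond forms and the C5-Br7 bond breaks. The step drawn here, read from left to right, is a Menshutkin-type alkylation of an azine at nitrogen by an alkyl halide.

How high should the barrier be? The forecaster reasoned that flattening C5 at the saddle point would compress the angles of the small ring further. It thought the oxygen of the ethoxy group would pull electron density away from N8. It also expected the ethoxy group to obstruct the approach of a secondary carbon to N8. The forecaster concluded that the barrier would be raised on each of these counts.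

And how far down should the step end? The forecaster expected the new bond and the solvation of the two ions to carry the step downhill. It reasoned that the ethoxy group beside the new substituent on N8 would temper this, and that the weakened donor power of N8 would do the same.

Where, then, does the saddle point stand? To begin with, unless something else is named, an energy here is an electronic energy at ωB97M-V/def2-TZVP on geometries from B3LYP-D3(BJ)/ma-def2-SVP (with p functions on hydrogen) in a conductor-like polarizable continuum model of acetonitrile, and a barrier is counted from the separated molecules; the geometries were optimised in that medium too. The step faces a barrier of 23.2 kcal/mol in electronic energy above the separated molecules at ωB97M-V/def2-TZVP//B3LYP-D3(BJ)/ma-def2-SVP (with p functions on hydrogen) in a conductor-like polarizable continuum model of acetonitrile. The blind forecast of 30.0 kcal/mol for the barrier in electronic energy above the separated molecules at ωB97M-V/def2-TZVP//B3LYP-D3(BJ)/ma-def2-SVP (with p functions on hydrogen) in a conductor-like polarizable continuum model of acetonitrile was 6.8 kcal/mol too high.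

What does the barrier become in the other kinds of energy? The first correction leaves a barrier of 23.0 kcal/mol in electronic energy with zero-point energy above the separated molecules at ωB97M-V/def2-TZVP//B3LYP-D3(BJ)/ma-def2-SVP (with p functions on hydrogen) in a conductor-like polarizable continuum model of acetonitrile. Next comes a barrier of 23.5 kcal/mol in enthalpy above the separated molecules at ωB97M-V/def2-TZVP//B3LYP-D3(BJ)/ma-def2-SVP (with p functions on hydrogen) in a conductor-like polarizable continuum model of acetonitrile. After that stands a barrier of 33.5 kcal/mol in free energy (harmonic, 1 atm) above the separated molecules at ωB97M-V/def2-TZVP//B3LYP-D3(BJ)/ma-def2-SVP (with p functions on hydrogen) in a conductor-like polarizable continuum model of acetonitrile. A different treatment of the low modes yields a barrier of 35.6 kcal/mol in free energy (low modes after Grimme, 1 atm) above the separated molecules at ωB97M-V/def2-TZVP//B3LYP-D3(BJ)/ma-def2-SVP (with p functions on hydrogen) in a conductor-like polarizable continuum model of acetonitrile.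

The standard state is the reference concentration of each dissolved molecule at which its free energy is quoted. On the other reference, the harmonic treatment gives a barrier of 31.6 kcal/mol in free energy (harmonic, 1 M) above the separated molecules at ωB97M-V/def2-TZVP//B3LYP-D3(BJ)/ma-def2-SVP (with p functions on hydrogen) in a conductor-like polarizable continuum model of acetonitrile. The treatment after Grimme gives a barrier of 33.7 kcal/mol in free energy (low modes after Grimme, 1 M) above the separated molecules at ωB97M-V/def2-TZVP//B3LYP-D3(BJ)/ma-def2-SVP (with p functions on hydrogen) in a conductor-like polarizable continuum model of acetonitrile on that same reference.

From where is the climb counted? So far the zero has been the separated molecules. The two molecules also form a complex at the reactant end of the path, a minimum of its own. From that minimum the calculation finds a barrier of 26.0 kcal/mol in electronic energy above the complex of the two partners at ωB97M-V/def2-TZVP//B3LYP-D3(BJ)/ma-def2-SVP (with p functions on hydrogen) in a conductor-like polarizable continuum model of acetonitrile. The harmonic treatment there shows a barrier of 25.1 kcal/mol in free energy (harmonic, 1 atm) above the complex of the two partners at ωB97M-V/def2-TZVP//B3LYP-D3(BJ)/ma-def2-SVP (with p functions on hydrogen) in a conductor-like polarizable continuum model of acetonitrile. The same complex, with the low modes after Grimme, has a barrier of 24.8 kcal/mol in free energy (low modes after Grimme, 1 atm) above the complex of the two partners at ωB97M-V/def2-TZVP//B3LYP-D3(BJ)/ma-def2-SVP (with p functions on hydrogen) in a conductor-like polarizable continuum model of acetonitrile.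

Where does the step lead? The path ends with a reaction energy in electronic energy between the minima at the two ends of the path at ωB97M-V/def2-TZVP//B3LYP-D3(BJ)/ma-def2-SVP (with p functions on hydrogen) in a conductor-like polarizable continuum model of acetonitrile that comes to -15.8 kcal/mol. The geometry method gives a reaction energy in electronic energy between the minima at the two ends of the path at B3LYP-D3(BJ)/ma-def2-SVP (with p functions on hydrogen) in a conductor-like polarizable continuum model of acetonitrile that comes to -18.9 kcal/mol. The two sides have a reaction energy in electronic energy between the separate, relaxed molecules of the two sides at ωB97M-V/def2-TZVP//B3LYP-D3(BJ)/ma-def2-SVP (with p functions on hydrogen) in a conductor-like polarizable continuum model of acetonitrile that comes to -14.1 kcal/mol. The blind forecast of -8.0 kcal/mol for the reaction energy in electronic energy between the separate, relaxed molecules of the two sides at ωB97M-V/def2-TZVP//B3LYP-D3(BJ)/ma-def2-SVP (with p functions on hydrogen) in a conductor-like polarizable continuum model of acetonitrile was 6.1 kcal/mol too high.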